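`O=[CH:8][O-:2].Fc1ccc([CH2:1][Br:6])cc1`

As drawn, the reacting carbon C1 is a methylene group that carries a bromine, Br6, and sits directly on a benzene ring whose opposite position bears a fluorine. The other reactant is an anion in which O2, formally negative, is bonded to C8, and C8 carries a hydrogen and a doubly bonded oxygen. The whole change is `O=[CH:8][O-:2].Fc1ccc([CH2:1][Br:6])cc1>>O=[CH:8][O:2][CH2:1]c1ccc(F)cc1.[Br-:6]`. In naming the two, partner A is `O=[CH:8][O-:2]`, which bears O2 and C8, and partner B is `Fc1ccc([CH2:1][Br:6])cc1`, which bears C1 and Br6. Between the two sides of the equation O2-C1 forms and C1-Br6 breaks, and the formal charge passes from oxygen to bromine.

The forecaster reasoned that O2 would approach C1 from the side opposite the bromine. It reasoned that the anion shares its charge between two oxygens and should therefore attack weakly. The forecaster judged that the ring next to C1 would stabilise the central carbon at the saddle point, and that bromide should leave readily. The fluorine was expected to matter hardly at all. Weighing a weak attacker against a receptive carbon, the forecaster expected a barrier of middling height. With such a pairing, the forecaster thought that the bromine would have stretched away markedly while the oxygen should still stand off at a distance. It argued that the soft breaking bond should have given up a greater part of its bonding than the forming bond would have acquired.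

How does the optimised saddle point look? It has 2.28 Å for O2-C1 and 2.54 Å for C1-Br6 at the transition state, with an angle O2-C1-Br6 of 163° at the transition state. For reference, the ends of the path have C1-Br6 at 2.02 Å at the reactant end of the path and O2-C1 at 1.46 Å at the product end of the path. On the oxygen side, the blind forecast of 2.00 Å for O2-C1 at the transition state came out 0.28 Å too short. The forecast of 2.50 Å for C1-Br6 came out 0.04 Å too short, which counts as a hit.

How far has each bond come? A word on definitions is needed here: the charges are IAO charges and the bond orders are of Wiberg's kind, in the IAO basis, at B3LYP-D3(BJ)/ma-def2-SVP (with p functions on hydrogen). By that count, O2-C1 has covered 23% of the way to its product bond order at the transition state, and C1-Br6 has covered 52% of the way to its product bond order. Regarding the balance of the two bonds, the blind forecast that C1-Br6 would be further along than O2-C1 at the transition state holds: at the transition state, O2-C1 is less advanced than C1-Br6. As to its place between the two sides, the saddle point is early, and the path runs in one stage. The bromine has a charge of -0.17 e on Br6 at the reactant end of the path and a charge of -0.64 e on Br6 at the transition state.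

What does it cost to bring each partner into shape? In the calculation, the electronic distortion energy of partner A at B3LYP-D3(BJ)/ma-def2-SVP (with p functions on hydrogen) in a conductor-like polarizable continuum model of acetonitrile, 0.1 kcal/mol, is smaller than that of partner B, 12.2 kcal/mol. Against this stands an electronic interaction energy of -5.5 kcal/mol between the two distorted partners at the transition state at B3LYP-D3(BJ)/ma-def2-SVP (with p functions on hydrogen) in a conductor-like polarizable continuum model of acetonitrile.

The remaining question is the height of the barrier, and for the energies what follows is free energy (harmonic, 1 M) at ωB97M-V/def2-TZVP on geometries from B3LYP-D3(BJ)/ma-def2-SVP (with p functions on hydrogen) in a conductor-like polarizable continuum model of acetonitrile wherever nothing else is named, with each barrier counted from the separated molecules; the geometries were optimised in that medium too. The step has a barrier of 18.1 kcal/mol in free energy (harmonic, 1 M) above the separated molecules at ωB97M-V/def2-TZVP//B3LYP-D3(BJ)/ma-def2-SVP (with p functions on hydrogen) in a conductor-like polarizable continuum model of acetonitrile. Set against that value, the blind forecast of 22.0 kcal/mol for the barrier in free energy (harmonic, 1 M) above the separated molecules at ωB97M-V/def2-TZVP//B3LYP-D3(BJ)/ma-def2-SVP (with p functions on hydrogen) in a conductor-like polarizable continuum model of acetonitrile came out 3.9 kcal/mol too high. The step ends with a reaction energy in free energy (harmonic, 1 M) between the separate, relaxed molecules of the two sides at ωB97M-V/def2-TZVP//B3LYP-D3(BJ)/ma-def2-SVP (with p functions on hydrogen) in a conductor-like polarizable continuum model of acetonitrile that comes to -15.4 kcal/mol.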